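Which bonds have to be made and which broken? The drawing answers that: `COC(=O)[CH:3]=[N+:4]=[N-:8].C[CH:5]=[S:2]>>COC(=O)[C@@H:3]1[N:4]=[N:8][C@H:5](C)[S:2]1`.

As drawn, from left to right, this step is a 1,3-dipolar cycloaddition of a diazo compound to a thiocarbonyl group.

What has to be made? Two bonds form, C3-S2 and N8-C5, and each joins an atom of one reactant to an atom of the other. What has to give way? Nothing is lost from either molecule, as every atom of both reactants stands in the one product. C3-N4 drops to a single bond, and S2-C5 drops to a single bond.

What does each reactant bring? The diazo compound `COC(=O)[CH:3]=[N+:4]=[N-:8]` offers a chain of three atoms, C3, N4 and N8. C3 bears one hydrogen and the methyl ester group, N4 carries the formal positive charge, and N8 carries the formal negative charge. The thiocarbonyl partner `C[CH:5]=[S:2]` has C5 doubly bonded to S2, and C5 bears one hydrogen and a methyl group.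

What comes out? The product `COC(=O)[C@@H:3]1[N:4]=[N:8][C@H:5](C)[S:2]1` carries no formal charge. Its ring has five atoms, with S2 between C3 and C5 and the two nitrogens on the opposite edge. C3 and C5 are both drawn as stereocentres.

A barrier is counted from the separated molecules; the structures are the gas-phase ones throughout, and a solvent model is laid on them in single-point calculations; one level serves throughout, B3LYP-D3(BJ)/def2-SVP, and the energies are electronic.

For this step the calculation gives a barrier of 5.6 kcal/mol in a conductor-like polarizable continuum model of acetonitrile and of 4.7 kcal/mol in the SMD (solvation model based on density) continuum model of acetonitrile: the change of model shifts the barrier by -0.9 kcal/mol.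

Taking the 48 counted steps of the class together, the median shift of the barrier is -0.6 kcal/mol; eight of ten lie between -0.9 kcal/mol and -0.1 kcal/mol; this step is one of the counted; it lies at the lower edge of that span.

Turning to a further step of this class, take 0.6 kcal/mol off the value in the conductor-like model of acetonitrile, and the result estimates that step's barrier in the SMD model of acetonitrile; the margin on that is 0.5 kcal/mol, the farthest that the span runs from its median; the margin speaks of the shift alone and leaves open whether either model is right; at 0.5 kcal/mol the margin is over half of the median's 0.6 kcal/mol: the rule says which way the barrier shifts rather than how far.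

On the present step 5.6 kcal/mol less 0.6 kcal/mol comes out at 5.0 kcal/mol, while the SMD model of acetonitrile gives 4.7 kcal/mol, and that leaves 0.3 kcal/mol, inside the margin; with nothing taken off the gap would be 0.9 kcal/mol.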